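`c1ccc(-[c:4]2[n:7][n:3][cH:2][n:8][n:11]2)nc1.C[C:9]#[CH:10]>>C[C:9]1=[CH:10][C@H:2]2[N:3]=[N:7][C@:4]1(c1ccccn1)[N:11]=[N:8]2`

`Br[c:4]1[n:7][n:3][cH:2][n:8][n:11]1.C[C:9]#[CH:10]>>C[C:9]1=[CH:10][C@H:2]2[N:3]=[N:7][C@:4]1(Br)[N:11]=[N:8]2`

The pair shown is made of two reactions of a single class: each time, from left to right as drawn, a Diels-Alder reaction of an azine with an alkyne.

One group separates the two drawings: C4 carries a 2-pyridyl group, joined through a ring carbon, in the 2-pyridyl member and a bromine atom in the bromo member. The left-hand side of each reaction holds two molecules. One is a six-membered ring of two carbons and four nitrogens, with the changed group on one ring carbon and a hydrogen on the other. The second is an alkyne with a methyl group at one end and a hydrogen at the other. The ring atoms run C4, N7, N3, C2, N8, N11; the alkyne carbons are C9, which bears the methyl group, and C10. The right-hand side of each reaction holds one molecule, a bicyclic cage with C4 and C2 as its bridgeheads, linked by three two-atom bridges: N7-N3, N11-N8 and C9-C10. Two bonds are new on the right: C4-C9 and C2-C10. No pair of atoms loses its bond outright. C4-N7, C4-N11, N3-C2 and N8-C2 each drops to a single bond, N7-N3 and N11-N8 each rises to a double bond, and C9-C10 drops to a double bond. The changed group stands directly on C4, an atom whose bonds change, on both sides. On the right, C4 has four neighbours: N7, N11, C9 and the changed group.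

A difference of 1.0 kcal/mol or less is too close to call; above that, the lower reaction energy is the more negative or less positive one; the level B3LYP-D3(BJ)/def2-SVP and electronic energy are common to the four reaction energies; either member's reaction energy is a difference between the separate, relaxed molecules of the two sides: right-hand side less left-hand side; structures are not part of the comparison: reactants and products are the gas-phase ones in both media. The 2-pyridyl member has a reaction energy of -39.5 kcal/mol in the gas phase, the bromo member one of -39.8 kcal/mol; the two differ by 0.3 kcal/mol: too close to call. In a conductor-like polarizable continuum model of acetonitrile, -34.6 kcal/mol is computed as the reaction energy of the 2-pyridyl member, -36.7 kcal/mol as that of the bromo member; the difference comes to 2.1 kcal/mol, and the lower value belongs to the bromo member. Subtracting the 2-pyridyl member's reaction energy from the bromo member's gives the energy of a formal exchange: the bromo member's reaction forwards, the 2-pyridyl member's backwards. The 2-pyridyl member's reaction energy shifts by +4.9 kcal/mol between the gas phase and the conductor-like model of acetonitrile; the bromo member's shifts by +3.1 kcal/mol; with its sign, the difference is -0.3 kcal/mol before and -2.1 kcal/mol after the change, 1.8 kcal/mol apart. The count for this class covers 100 pairs built from 84 reactions: 0.4 kcal/mol is the median size of a difference's change, 3.2 kcal/mol that of a reaction energy's shift; in eight pairs out of ten the change is 0.7 kcal/mol or less; a lower member is named in the gas phase in 82 pairs; in the conductor-like model of acetonitrile that member stays lower in 74, gives way in none, and the call is too close in 8; this pair is one of the pairs counted for the class. On a further pair from this class, no correction is applied: the difference in the gas phase is taken over in the conductor-like model of acetonitrile, and eight times out of ten that misses by 0.7 kcal/mol or less; the lower member stays the lower in 74 of 82 pairs that can be ranked; for a single reaction energy the median shift is 3.2 kcal/mol: at least twice a difference's 0.4 kcal/mol; agreement between the two settings is counted; the accuracy of the continuum model is a separate matter. This pair: a change of 1.8 kcal/mol in the difference, outside the 0.7 kcal/mol that covers eight pairs in ten; no ranking can be given in the gas phase; in the conductor-like model of acetonitrile the bromo member is the lower.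

How often such an estimate holds was counted on some computed cases of the class; for further cases it may hold less often.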